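From the drawing `C1(C)=C(/[CH:4]=[CH:1]/C(/C=C/c2c3c(sc2)cccc3)=O)C(C)(C)CC[C@H]1O.[cH:8]1[cH:2][cH:6][cH:5]o1>>c1cccc2c1scc2/C=C/C(=O)[C@H:1]1[C@@H:4]([C@H:8]2O[C@@H:5]1[CH:6]=[CH:2]2)C1C(C)(CC[C@@H](O)C=1C)C` we read the bonds to be made, C4-C8 and C1-C5, and we find none that breaks outright. C4-C1 turns into a single bond. In the furan ring, C8-C2 becomes single, C6-C5 becomes single, and C2-C6 becomes a double bond. In the product, the furan oxygen bridges C5 and C8.

Read left to right, the step is a Diels-Alder reaction.

Now let us look at what sits on the reacting atoms. C1 carries the carbonyl carbon, and beyond that carbonyl a second alkene runs out to the fused ring system with the sulfur in it. C4 carries an alkene carbon of the cyclohexene ring. The neighbours of that carbon in the ring are a carbon with a methyl group and a carbon with two methyl groups, and the ring also holds a hydroxyl group. On the furan side, C8 and C5 are both bonded to the ring oxygen, and each bears one hydrogen. So the two alkene carbons carry different groups, and the two furan carbons carry the same. A neural network potential named OrbMol v2 provided both geometries and energies. The potential approximates ωB97M-V with def2-TZVPD. Geometries and energies both include a correction from a small network trained on related steps at the potential's target DFT level.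

Does that difference show at the saddle point? How long are the two new bonds there, and how do their bond orders compare? Wiberg bond orders and charges were taken from GFN2-xTB. We measure the two contacts on the board: C4-C8 in the transition state, 2.06 Å, is shorter than C1-C5, 2.16 Å. The bond orders of the new bonds are a C4-C8 bond order of 0.39 at the saddle point and a C1-C5 bond order of 0.32.

What about the bonds that carry the old multiple bonding? The alkene shows a C4-C1 bond order of 1.38. The furan ring has a C8-C2 bond order of 1.28, a C2-C6 bond order of 1.55 and a C6-C5 bond order of 1.31.

Which partner gives up charge? The furan has given up electron density at the transition state, and the substrate has taken up electron density at the saddle point.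

We are ready to ask about energies, and we should say what ours are. Barriers count from the partners' complex, as gas-phase electronic energy.

How high is the climb to this transition state? We write a 33.4 kcal/mol barrier on the board. The barrier starts from a single arrangement and conformer of the partners, and a lower one may exist.

And where does the product side lie? For the step as drawn, the computation returns a reaction energy that comes to 5.0 kcal/mol, from the first minimum to the last. The carbonyl group on the alkene lies away from the diene (exo), and the other approach is not told here.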